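On seeing `C[C:6](=[C:7]=O)[CH2:4][OH:8]` beside `C[C:6]([C:7](=O)[OH:8])=[CH2:4]`, the forecaster thought of a hydroxyl group that shifts within one molecule. The forecaster pictured O8 swinging from the methylene carbon to the central ketene carbon, which it thought to be strongly electrophilic.

What do the drawn structures themselves say? In the reactant O8 is bonded to C4, and C4 is bonded to C6. In the product O8 is bonded to C7 as the hydroxyl of an acid group. Between the two pictures C4-O8 breaks and C7-O8 forms. C6-C4 rises to a double bond, and C7-C6 drops to a single bond.

How high should the barrier be? The forecaster reasoned that the four reacting atoms would make a small ring at the transition state. It thought that a shift through such a ring would be electronically disfavoured. The forecaster argued that the electrophilic ketene carbon and the lone pairs on the oxygen would take away part of that cost. The barrier was therefore expected to lie above that of an ordinary addition to a ketene.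

Where should the transition state sit, and how long should the partial bonds be? The forecaster expected a strongly exothermic step, since a conjugated acid would replace the ketene. It reasoned that this would pull the transition state toward the reactant side, but that the ring would keep both partial bonds long and alike. The forming bond was expected to be slightly the longer of the two. The forecaster concluded that the transition state would be central.

The saddle point and the energies are the RGD1 data set's: electronic energies at B3LYP-D3/TZVP in the gas phase, each side as the set optimised it. The set assigned the saddle point to this reaction with a trained classifier and reports no path followed from it at a DFT level. Bond orders (Wiberg, IAO basis) and IAO charges are ours, at B3LYP-D3(BJ)/def2-SVP on the set's geometries. The set lists the step the other way round, so the barrier at the set's level is counted from the set's energies of the saddle point and of the side told here as the reactant.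

What does the ring of four reacting atoms look like at the saddle point? The optimised geometry has C4-O8 at 1.92 Å at the transition state. For this breaking bond, the forecast of 1.90 Å for C4-O8 came out 0.02 Å too short, which counts as a hit. The other carbon-oxygen contact appears as C7-O8 at 1.75 Å. The forecast of 1.95 Å for C7-O8 came out 0.20 Å too long.

How far has each bond come? In terms of bond order, C4-O8 has made 49% of its change in bond order, and C7-O8 has made 48% of its change in bond order. The two carbon-carbon bonds of the ring show a C6-C4 bond order of 1.30 and a C7-C6 bond order of 1.35. On the position of the saddle point, the blind forecast that the transition state would be central holds: the saddle point is central.

How do the energies come out? The calculation finds a -29.2 kcal/mol reaction energy. The way back has a reverse barrier of 71.5 kcal/mol above the product. In the forward direction the saddle point stands as a barrier of 42.3 kcal/mol above the reactant. Here the blind forecast of 42.0 kcal/mol for the barrier came out 0.3 kcal/mol too low, which counts as a hit.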